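`C[c:3]1[n:1][n:9][n:8](-c2ccccc2Cl)[n:5]1`

Note to self, for later: one swap separates these two reactions. The aryl group on N8 is 2-chlorophenyl in one member, `C[c:3]1[n:1][n:9][n:8](-c2ccccc2Cl)[n:5]1`, and 3-chlorophenyl in the other, `C[c:3]1[n:1][n:9][n:8](-c2cccc(Cl)c2)[n:5]1`. The methyl group on C3 and the ring atoms stay as they are. In the 2-chlorophenyl member the chlorine stands on the aryl carbon next to the one bonded to N8; in the 3-chlorophenyl member it stands one carbon along.

Drawn with labels, the 3-chlorophenyl reaction is `C[c:3]1[n:1][n:9][n:8](-c2cccc(Cl)c2)[n:5]1>>C[C:3]#[N+:5][N-:8]c1cccc(Cl)c1.[N:1]#[N:9]`. The 2-chlorophenyl reaction has the same labels on the reacting atoms. C3-N1 breaks and N8-N9 breaks, the ring opens, and N1 and N9 leave as `N#N`. The aryl group hangs on N8, an atom that loses a bond. The chlorine itself stands on no reacting atom.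

Questions to keep open: what does moving the chlorine by one ring position do to the barrier? How far has each breaking bond come at each transition state? Where does each member end up?

Energies now. What follows is electronic energy at ωB97M-V/def2-TZVP on geometries from B3LYP-D3(BJ)/def2-SVP in the gas phase, with each barrier counted from the minimum at the reactant end of the path, wherever nothing else is named. Across this one swap, going from the 2-chlorophenyl member to the 3-chlorophenyl member raises the barrier in electronic energy above the minimum at the reactant end of the path at ωB97M-V/def2-TZVP//B3LYP-D3(BJ)/def2-SVP in the gas phase by 1.1 kcal/mol, from 44.7 kcal/mol to 45.8 kcal/mol.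

Next, the two transition states. N8-N9 is the bond on the nitrogen that carries the aryl group, the first one to ask about. Then comes C3-N1, linked to it through N9-N1. For the progress of these bonds, by bond order is meant the Wiberg bond order in the IAO basis, at B3LYP-D3(BJ)/def2-SVP. How far has each bond come in each member, and how evenly do they change? The two members are about the same in the mean share of their change in bond order that the two breaking bonds have made, the share of its change in bond order that C3-N1 has made, the share of its change in bond order that N8-N9 has made and the synchronicity, all at the transition state. As for the position on the path, the transition state is late in both members.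

Now where the step ends. The reaction energy in electronic energy between the minima at the two ends of the path at ωB97M-V/def2-TZVP//B3LYP-D3(BJ)/def2-SVP in the gas phase for the 2-chlorophenyl member, 18.1 kcal/mol, and that for the 3-chlorophenyl member, 18.9 kcal/mol, are about the same.

One thing left to set beside the barrier difference above: the figures from the method that made the geometries. The 2-chlorophenyl member has a 35.5 kcal/mol barrier in electronic energy above the minimum at the reactant end of the path at B3LYP-D3(BJ)/def2-SVP in the gas phase for the 2-chlorophenyl member. The 3-chlorophenyl member shows a 38.3 kcal/mol barrier in electronic energy above the minimum at the reactant end of the path at B3LYP-D3(BJ)/def2-SVP in the gas phase for the 3-chlorophenyl member.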